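`CC/[C:2](=[N:6]\C)[O:8][c:5]1ccccc1>>CC[C:2]([N:6](C)[c:5]1ccccc1)=[O:8]`

`C/[N:6]=[C:2](\c1ccccc1)[O:8][c:5]1ccccc1>>C[N:6]([C:2](c1ccccc1)=[O:8])[c:5]1ccccc1`

The two reactions drawn here belong to one class: read from left to right, each is a Chapman rearrangement.

The two reactants differ in one group: the ethyl member bears an ethyl group on C2, the phenyl member a phenyl group on that same carbon. The rest of the drawing is common to both. Each reactant is an imidate. C2 carries a double bond to N6 and a single bond to O8; N6 bears a methyl group, and O8 bears a phenyl ring, joined through its ring carbon C5. The phenyl member thus holds two phenyl rings, one on C2 and one on O8, and of these the ring on O8 is the one whose attachment changes. In both reactions C5-N6 forms and C5-O8 breaks, so the ring passes from O8 to N6. The bond C2-N6 drops to a single bond, and O8-C2 rises to a double bond. The varied group stands on C2, an atom that keeps the same neighbours from reactant to product. C2 is bonded to both N6 and O8, the atoms at which a bond to C5 forms or breaks, which places the varied group next to them. Each product is a tertiary amide: C2 is the carbonyl carbon, and N6 carries the methyl group, the phenyl ring through C5, and C2. The ethyl group or the phenyl group stays on the carbonyl carbon.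

Both kinds of energy are asked on one set of geometries, optimised at B3LYP-D3(BJ)/def2-SVP, with the harmonic frequencies from there; no lower barrier is named where the two lie within 1.0 kcal/mol; either member's barrier starts from the reactant at its lowest located minimum; every barrier below is computed at B3LYP-D3(BJ)/def2-SVP in the gas phase; a zero-point-corrected energy holds the electronic energy and the zero-point energy of the harmonic vibrations. In electronic energy, the ethyl member has a barrier of 40.5 kcal/mol and the phenyl member one of 39.3 kcal/mol; between the two lies a gap of 1.2 kcal/mol, the phenyl member being the lower. The ethyl member's barrier stands at 38.8 kcal/mol and the phenyl member's at 37.8 kcal/mol in the zero-point-corrected energy, a gap of 1.0 kcal/mol: too close to call. The ethyl member's barrier moves by -1.7 kcal/mol from electronic energy to the zero-point-corrected energy, the phenyl member's by -1.5 kcal/mol; the gap between the two, counted as the phenyl member's barrier less the ethyl member's, changes from -1.2 kcal/mol to -1.0 kcal/mol, by 0.2 kcal/mol. Taking the counted pairs of the class together, 178 pairs of 132 reactions, a gap moves by 0.2 kcal/mol in the median where a barrier moves by 1.6 kcal/mol (sizes alone), and by 0.3 kcal/mol or less in eight pairs of ten; of the 99 pairs whose gap is called in electronic energy, the order is kept in the zero-point-corrected energy by 86, turned round by none and too close to call for 13; this pair is among those counted. For a further pair of this class, the gap in electronic energy carries over to the zero-point-corrected energy as it is, within 0.3 kcal/mol in eight cases of ten; the barriers themselves move at least twice as far: 1.6 kcal/mol in the median against 0.2 kcal/mol; these numbers leave aside how near the harmonic treatment comes to the truth. The gap of this pair moves by 0.2 kcal/mol, which lies within the 0.3 kcal/mol of eight in ten; the phenyl member has the lower barrier in electronic energy; in the zero-point-corrected energy the two are too close to call.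

How often such an estimate holds was counted on some computed cases of the class; for further cases it may hold less often.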